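`C[C:5]1=[C:8](F)[C@H:9]2CC[C@@H:6]1[C:7]2=[O:3]`

In this bridged ketone the groups on the reacting atoms can be read directly from the drawing. C5 bears a methyl group and C8 bears a fluorine, and these two carbons share the double bond of the ring. C9 stands next to C8 and C6 stands next to C5. Both are bridgeheads, each with one hydrogen. The carbonyl carbon C7 spans C6 and C9 as a one-atom bridge and carries O3. A saturated two-carbon bridge joins the same two bridgeheads on the other side. The fluorine and the methyl group therefore sit on the alkene carbons, and neither carbon belongs to a bond that breaks.

The step as drawn is `C[C:5]1=[C:8](F)[C@H:9]2CC[C@@H:6]1[C:7]2=[O:3]>>C[C:5]1=[CH:6]CC[CH:9]=[C:8]1F.[C-:7]#[O+:3]`. As drawn, from left to right, this step is a cheletropic loss of carbon monoxide from a cyclic ketone to a diene. Two bonds break, C9-C7 and C6-C7, and C7 leaves with O3. C5-C6 rises to a double bond, C9-C8 rises to a double bond, C7-O3 rises to a triple bond, and C8-C5 drops to a single bond.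

From the structures one would expect a single transition state on a path of one continuous stage. The forecaster reasoned that both bonds to C7 would lengthen in the same event, though not perfectly in step. The unsymmetrical alkene bridge should decide which of them runs ahead. Loosening C9-C7 first would place partial radical or cationic character at C9 and through the double bond on C5, the carbon with the electron-donating methyl group. Loosening C6-C7 first would push that character onto C8 beside the inductively withdrawing fluorine. The forecaster concluded that C9-C7 should run ahead. On the height of the barrier, the forecaster reasoned that a very stable diatomic would leave and that a conjugated diene would form. It argued that the barrier should therefore stay below what a simple ketone would need. The forecaster judged that the breaking bonds would still have to stretch before carbon monoxide could depart. The transition state should then stand around the middle of the path.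

The energies that follow share one convention: the level is B3LYP-D3(BJ)/def2-SVP in the gas phase and the energies are given in electronic energy, unless something else is named; a barrier is counted from the minimum at the reactant end of the path. By bond order is meant the Wiberg bond order in the IAO basis, by charge the IAO charge.

Which distances deserve attention along the path? The two bonds to the carbonyl carbon are the ones to watch. At 3% of the stretch of the path in which the bonds change the electronic energy at B3LYP-D3(BJ)/def2-SVP in the gas phase is 10.9 kcal/mol above the minimum at the reactant end of the path, with C9-C7 at 1.68 Å (bond order 0.82), C6-C7 at 1.58 Å (0.89).

Where on the path does the saddle point stand? The transition state comes at 48% of the stretch of the path in which the bonds change. As to position along the path, the blind forecast that the transition state would be central holds: judged by how far the bond changes have come, the transition state is central.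

How high is that saddle point? The calculation gives a 34.0 kcal/mol barrier in electronic energy above the minimum at the reactant end of the path at B3LYP-D3(BJ)/def2-SVP in the gas phase. Right beside it stands a 37.2 kcal/mol barrier in electronic energy above the minimum at the reactant end of the path at ωB97M-V/def2-TZVP//B3LYP-D3(BJ)/def2-SVP in the gas phase. The blind forecast of 28.0 kcal/mol for the barrier in electronic energy above the minimum at the reactant end of the path at B3LYP-D3(BJ)/def2-SVP in the gas phase lies 6.0 kcal/mol under the calculated value.

What form does the path take overall? The blind forecast that the path would run in one stage holds: the path has a single stage.

The two breaking bonds can also be followed one at a time through the stretch. C9-C7 is half changed at 41% of the stretch of the path in which the bonds change, and C6-C7 is half changed at 48% of that stretch. The blind forecast that C9-C7 would change before C6-C7 along the path has the numbers leaning its way: they put C9-C7 ahead, though not by enough on every measure for a firm call.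

Attention then passes to the same two bonds just beyond the saddle point, where the carbonyl carbon is still attached to the ring by both of them. At 50% of the stretch of the path in which the bonds change the electronic energy at B3LYP-D3(BJ)/def2-SVP in the gas phase is 33.9 kcal/mol above the minimum at the reactant end of the path, with C9-C7 at 2.17 Å (bond order 0.35), C6-C7 at 2.02 Å (0.43).

The point at 50% of that stretch is not the path's end: its energy stands 28.4 kcal/mol above the minimum at the product end of the path. The step shows a reaction energy of 5.5 kcal/mol in electronic energy between the minima at the two ends of the path at B3LYP-D3(BJ)/def2-SVP in the gas phase.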